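Student: If the carbonyl group of `CC(=O)OC=C(C)C` adds across its own double bond, where along the path do the two new bonds appear, and how high is the climb?

Tutor: Let us begin with the drawing, `C[C:9](O[CH:4]=[C:3](C)C)=[O:8]>>C[C@:9]12O[C@H:4]1[C:3](C)(C)[O:8]2`. C9 is the carbonyl carbon. It carries a methyl group, the carbonyl oxygen O8 and the ester oxygen. That same ester oxygen is bonded to C4, the alkene carbon with one hydrogen. C4 is doubly bonded to C3, and C3 carries two methyl groups. In the product `C[C:3]1(C)[O:8][C@@:9]2(C)O[C@@H:4]12` there are two new bonds: C9-C4 forms and C3-O8 forms. C9, C4 and the ester oxygen then make a three-membered ring, while C9, C4, C3 and O8 make a four-membered ring sharing the C9-C4 edge. Along the way C3-C4 drops to a single bond and C9-O8 drops to a single bond. The four reacting atoms form a ring of four in the transition state.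

What would one expect from that alone? A forecaster who saw only the structures reasoned that two small rings must be built while the conjugation of the enol ester is given up. It thought that the polarities of the four atoms are poorly paired, so that no charge-separated route could help, and the barrier was expected to be very high. The forecaster judged that the product lies well above the reactant, so the transition state should be late. The forecaster argued that C9 and C4 already hang on the same oxygen and need little motion to meet, so that C9-C4 would change before C3-O8. It pictured both changes within one stage, through one saddle.

Now to the calculation, with two conventions settled beforehand. For the energies, barriers are counted from the minimum at the reactant end of the path; unless something else is named they are given in electronic energy, in the gas phase, at B3LYP-D3(BJ)/def2-SVP. For the bonds, by bond order is meant the Wiberg bond order in the IAO basis, by charge the IAO charge.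

Look at the four-membered ring of reacting atoms near the start: 2% into the stretch of the path in which the bonds change, the electronic energy at B3LYP-D3(BJ)/def2-SVP in the gas phase stands at 41.6 kcal/mol above the minimum at the reactant end of the path; C9-C4 is 2.02 Å long (bond order 0.08), C3-O8 is 2.54 Å long (0.03). Keep your eye on those two distances and go to the other end of the stretch, where the bicyclic skeleton is to be recognised: 96% into that stretch the energy stands at 54.9 kcal/mol; C9-C4 is 1.45 Å long (bond order 0.95), C3-O8 is 1.74 Å long (0.77).

Between these two points lies the top of the path. Here the calculation gives a barrier of 77.1 kcal/mol in electronic energy above the minimum at the reactant end of the path at B3LYP-D3(BJ)/def2-SVP in the gas phase. On the same geometries it gives a barrier of 75.7 kcal/mol in electronic energy above the minimum at the reactant end of the path at ωB97M-V/def2-TZVP//B3LYP-D3(BJ)/def2-SVP in the gas phase. On the height: the blind forecast of 58.0 kcal/mol for the barrier in electronic energy above the minimum at the reactant end of the path at B3LYP-D3(BJ)/def2-SVP in the gas phase came out 19.1 kcal/mol too low.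

Where does that top lie? In the calculation, the transition state lies at 54% of the stretch of the path in which the bonds change. On its position: the blind forecast that the transition state would be late does not hold: judged by how far the bond changes have come, the transition state is central.

How do the two new bonds compare at that point? There, C9-C4 is further along than C3-O8 at the transition state. The calculation also marks a midpoint for each: C9-C4 reaches half of its change at 44% of the stretch of the path in which the bonds change, and C3-O8 reaches half of its change at 62% of that stretch. On the sequence: the blind forecast that C9-C4 would change before C3-O8 along the path has the numbers leaning in its favour: they put C9-C4 ahead, though not by enough on every measure for a firm call.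

Your last question was whether anything interrupts the path. On its shape: the forecast that the path would run in one stage holds: along the path the bonds change in one stage.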